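`N#CC[N:8]=[N+:9]=[N-:5].CC(=O)O[CH:7]=[C:1](C)C`

The ring of atoms in which the bonds change has five members at the saddle point: N8, N9 and N5 of the azide, C7 and C1 of the alkene. The reaction as drawn is `N#CC[N:8]=[N+:9]=[N-:5].CC(=O)O[CH:7]=[C:1](C)C>>CC(=O)O[C@@H:7]1[N:8](CC#N)[N:9]=[N:5][C:1]1(C)C`.

As drawn, from left to right, this step is a 1,3-dipolar cycloaddition of an azide to an alkene.

What is the azide? It is azidoacetonitrile, a chain of three nitrogens, N8, N9 and N5. N9 stands in the middle and carries the formal plus charge; N5 stands at the end and carries the formal minus charge. N8 is the only one of the three with a substituent, a cyanomethyl group, whose methylene carbon joins N8 to the cyano group.

What is the alkene? It is an enol acetate, with its double bond between C7 and C1, and the two carbons bear different groups. C7 carries one hydrogen and the oxygen of the acetate group. C1 carries two methyl groups and no hydrogen.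

Which bonds form? There are two. N8-C7 forms, joining the nitrogen that bears the cyanomethyl group to the carbon that bears the acetate oxygen. N5-C1 forms, joining the end nitrogen to the carbon that bears the two methyl groups.

What happens to the bonds already there? C7-C1 drops to a single bond, and N8-N9 drops to a single bond. N9-N5 is drawn as a double bond in the azide and in the product alike. Every atom of both molecules stays in the product, which carries no formal charges.

What stands at these atoms in the product? C7 now holds its hydrogen, the acetate oxygen, N8 and C1, and it is drawn with a defined configuration. C1 holds its two methyl groups, N5 and C7, and has no hydrogen. N8 holds the cyanomethyl group, N9 and C7. N9 and N5 bear no substituent. The acetate group and the cyano group are drawn alike on both sides of the arrow.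

How far a bond has come means the share that it has made of its change in Wiberg bond order between the path's two ends; energies are electronic, at B3LYP-D3(BJ)/def2-SVP, in the gas phase, counted from the complex of the two partners.

19.1 kcal/mol is the barrier, -25.6 kcal/mol the reaction energy.

The saddle point has N8-C7 at 2.23 Å (bond order 0.28) and N5-C1 at 2.10 Å (bond order 0.36).

At the saddle point the two forming bonds have come 33% of their way on the mean; its class, 434 steps computed alike, has a median of 35%, with eight of ten from 26% to 39%: this step lies inside that span.

Of these steps the half with a reaction energy of -21.0 kcal/mol or under has its saddle points at a median of 34%, the other half at 37%: in this class the bonds have come less far at the saddle points of the more downhill steps; this step is of the more downhill half.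

Three classes computed alike, in the order of their median reaction energies, each with that median and with the median of how far the bonds have come at its saddle points: 67 steps of the kind an allylboration of an aldehyde: -36.4 kcal/mol, 38%; this step's own class, 434 steps: -21.0 kcal/mol, 35%; 34 steps of the kind a [2+2] cycloreversion of a beta-lactam to an alkene and an isocyanate: +13.8 kcal/mol, 66%.

Within 9 points of the median of this step's class: there lie eight of ten or more of its steps, and so much a next step of the class has to allow for; less far the more downhill that next step is.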